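Which bonds change in `C/[N:8]=[C:1](\C1CC1)[O:2][C:4](C)=O>>C[N:8]([C:1](C1CC1)=[O:2])[C:4](C)=O`, and what does each reacting atom bear at either end of the step? N8-C4 has to be made and O2-C4 has to be broken. As drawn, from left to right, this step is a Mumm rearrangement. In the reactant, C1 carries the cyclopropyl group, a double bond to N8 and a single bond to O2. N8 bears a methyl group. O2 links C1 to C4, the carbonyl carbon of an acetyl group, which carries a methyl group and a doubly bonded oxygen. The four reacting atoms form an open chain as drawn, with C4 and N8 at its two ends. In the same step, C1-N8 drops to a single bond and C1-O2 rises to a double bond. In the product N8 bears three single bonds, to its methyl carbon, to C1 and to C4, and carries two carbonyl groups: the cyclopropyl carbonyl at C1, with O2 as its oxygen, and the acetyl group at C4. One level throughout, B3LYP-D3(BJ)/def2-SVP, gas phase, geometries and harmonic frequencies included; in this class one molecule passes through the saddle point; each barrier is taken from the reactant at its lowest located minimum. Vibrations keep half a quantum each even at absolute zero: the zero-point energy; its change on the way to the saddle point goes into the barrier. A correction of -0.6 kcal/mol leads from this step's barrier of 16.4 kcal/mol in electronic energy to 15.8 kcal/mol with zero-point energy. 155 steps counted for the class: a median correction of -0.8 kcal/mol, four in five between -1.1 kcal/mol and -0.6 kcal/mol; this step's correction lies at the upper end of that range. On a further step of the class take 0.8 kcal/mol off the electronic barrier and keep a margin of 0.3 kcal/mol: that held in at least four of five counted steps. On this step the rule predicts 15.6 kcal/mol, the calculation finds 15.8 kcal/mol, 0.2 kcal/mol away, inside the margin.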